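Which bonds have to be made and broken between the labelled atoms of this reaction, `C[c:6]1[n:4][c:8](C)[n:9](C)[c:5]1N>>C[C:6]1(/[C:5](N)=[N:9]/C)[N:4]=[C:8]1C`? Its class: steps of two public data sets, computed anew, in which bonds between the same elements form, break and change their order in the same pattern.

Look at the left side of the arrow. You have an imidazole, a five-membered ring that runs C5, C6, N4, C8, N9 and back to C5. What sits on those ring atoms? C6, C8 and N9 each carry a methyl group, and C5 carries an amino group. N4 has its two ring neighbours, C6 and C8, and nothing else.

Now take the question we opened with. One bond forms, C8-C6. Are those two carbons neighbours in the reactant? They are not: N4 stands between them, and the new bond joins the two atoms on either side of that nitrogen. One bond breaks, N9-C8, and that is a bond of the five-membered ring, so the ring opens. Two further bonds change as drawn: C5-C6 drops to a single bond, and N9-C5 rises to a double bond.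

What is new in the product? You now have a three-membered ring of C6, N4 and C8, an azirine, drawn with a single bond C6-N4 and a double bond C8-N4. C8 bears its methyl group in that ring. C6 is a saturated ring carbon with two substituents, its methyl group and C5. Outside the ring, C5 bears the amino group and the double bond to N9, and N9 bears its methyl group, which makes this side chain an amidine.

Barriers from the minimum at the reactant end of the path, in electronic energy, in the gas phase, on geometries optimised at B3LYP-D3(BJ)/def2-SVP.

At B3LYP/def2-SVP this step's barrier is 94.6 kcal/mol, at B3LYP-D3(BJ)/def2-SVP 94.8 kcal/mol: a move by +0.2 kcal/mol.

That move has a median of +0.2 kcal/mol in its class (52 steps computed alike) and runs from -0.2 kcal/mol to +0.5 kcal/mol in eight of ten: this step lies inside that span.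

A small median move, +0.2 kcal/mol: what counts on a next step of this class computed alike is the allowance, 0.4 kcal/mol around the barrier at B3LYP/def2-SVP with the median added: it held in eight of ten or more of these steps.

For this step the sum is 94.8 kcal/mol and the barrier at B3LYP-D3(BJ)/def2-SVP 94.8 kcal/mol: 0.0 kcal/mol apart, within the allowance; taken as it is, the barrier at B3LYP/def2-SVP misses that at B3LYP-D3(BJ)/def2-SVP by 0.2 kcal/mol; this step is itself among the 52 steps counted.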